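`CC(=O)N[CH:10]=[CH2:3].Fc1c(F)c(F)c([C:6](=[O:5])[O:1][OH:9])c(F)c1F>>CC(=O)N[C@H:10]1[CH2:3][O:9]1.Fc1c(F)c(F)c([C:6]([OH:5])=[O:1])c(F)c1F`

`NC(=O)[CH:10]=[CH2:3].Fc1c(F)c(F)c([C:6](=[O:5])[O:1][OH:9])c(F)c1F>>NC(=O)[C@H:10]1[CH2:3][O:9]1.Fc1c(F)c(F)c([C:6]([OH:5])=[O:1])c(F)c1F`

The two reactions drawn here belong to one class: read from left to right, each is an epoxidation of an alkene by a peracid (the Prilezhaev reaction).

One change separates the two drawings: the group on C10. The acetamido member has an acetamido group there, bound through its nitrogen, and that nitrogen carries an acetyl group. The carbamoyl member has a carbamoyl group there, bound through its carbonyl carbon, with the amide nitrogen on the other side of that carbon. Each alkene is a terminal one: C3 is a methylene end, double-bonded to C10, and C10 has one hydrogen besides its group. The peracid is the same in both members: a benzene ring with five fluorines and, on the remaining ring carbon, the peracid group. In that group C6 has a double bond to O5 and a single bond to O1, O1 is bonded to O9, and O9 carries H9. The bond changes are also the same in both members. C3-O9 and C10-O9 form, O9-O1 breaks, O9-H9 breaks and H9-O5 forms. C3-C10 drops to a single bond, C6-O5 drops to a single bond, and O1-C6 rises to a double bond. The changed group sits directly on a reacting atom, C10, one of the two carbons that bond to O9. The products are pentafluorobenzoic acid and an epoxide, a three-membered ring of two carbons and one oxygen, which keeps the group of its member.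

Gaps of 1.0 kcal/mol or less are left uncalled; the two barriers have one kind of zero: the separated molecules; all barriers here are electronic energies from one level, B3LYP-D3(BJ)/def2-SVP; one set of geometries, from the gas phase, serves both media. The acetamido member comes to a barrier of 7.3 kcal/mol in the gas phase, the carbamoyl member to one of 11.3 kcal/mol, a gap of 4.0 kcal/mol with the acetamido member as the lower. In a conductor-like polarizable continuum model of acetonitrile the calculation gives 4.7 kcal/mol for the acetamido member and 12.7 kcal/mol for the carbamoyl member, a gap of 8.0 kcal/mol with the acetamido member as the lower. The change from the gas phase to the conductor-like model of acetonitrile moves the acetamido member's barrier by -2.6 kcal/mol and the carbamoyl member's by +1.4 kcal/mol; the gap, the carbamoyl member's barrier less the acetamido member's, goes from +4.0 kcal/mol to +8.0 kcal/mol: a move of 4.0 kcal/mol. Over 539 counted pairs, made of 397 reactions of this class, the sizes of the moves have these medians: 1.7 kcal/mol for a barrier, 0.5 kcal/mol for a gap; for eight of ten gaps the move is 1.3 kcal/mol or less; of the 380 pairs whose gap is called in the gas phase, the order is kept in the conductor-like model of acetonitrile by 320, turned round by 3 and too close to call for 57; the count holds this pair too. Should a further pair of this class come up, the estimate of the gap in the conductor-like model of acetonitrile is the gap in the gas phase, to within 1.3 kcal/mol in eight cases of ten; against a gap's 0.5 kcal/mol, a barrier's own median move is 1.7 kcal/mol: twice as much or more; these numbers are on the change of medium alone, not on how true the continuum model is. For this pair the gap's move is 4.0 kcal/mol: beyond the 1.3 kcal/mol of eight in ten; the pair's order holds: the acetamido member has the lower barrier in the gas phase and in the conductor-like model of acetonitrile.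

How often such an estimate holds was counted on some computed cases of the class; for further cases it may hold less often.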